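`CC(N)[NH:5][CH3:8].[NH:3]=[CH2:1]`

Begin with the ring of four reacting atoms at the saddle point, C1, N3, C8 and N5, and find each of them in this reaction: `CC(N)[NH:5][CH3:8].[NH:3]=[CH2:1]>>CC(N)[NH:5][CH2:1][NH:3][CH3:8]`. What changes in this step is this: two carbon-nitrogen bonds form, a carbon-nitrogen bond breaks and a carbon-nitrogen double bond becomes a single bond; the class of this step holds steps that start from two molecules, taken from a public data set and computed anew, that share one pattern of such changes with it. The class takes in which changing bonds share an atom and leaves out all else in a structure; in size the members go up to 10 non-hydrogen atoms.

What does each molecule bring to that ring? On one side you have `CC(N)[NH:5][CH3:8]`, a diamine with two nitrogens on one carbon. Its nitrogen N5 carries three things: a hydrogen, the methyl group C8, and that shared carbon, which also bears a methyl group, an amino group and a hydrogen. On the other side you have `[NH:3]=[CH2:1]`, an imine: C1 is a methylene carbon, N3 carries one hydrogen, and a double bond joins them. Is anything charged? No: every atom in both molecules is drawn neutral.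

Which bonds change, then? Start at the methyl carbon, which carries three hydrogens. C8-N5 breaks, and C8-N3 forms. Now turn to the methylene carbon: C1-N5 forms, and C1-N3 drops to a single bond. What does each reacting atom bear in the product `CC(N)[NH:5][CH2:1][NH:3][CH3:8]`? C1 is a methylene link between N5 and N3. N3 bears C1, the methyl group C8 and one hydrogen, and N5 bears C1, its hydrogen and the carbon with the amino group.

In this class two molecules meet at the saddle point; level, geometries and harmonic frequencies: B3LYP-D3(BJ)/def2-SVP; ideal gases, 298.15 K, 1 atm each; barriers count from the separated molecules. The Gibbs free energy of activation is the electronic barrier plus the changes in zero-point energy and thermal enthalpy, plus the entropy term, which is minus the temperature times the change in entropy. This step's barrier goes from 67.9 kcal/mol in electronic energy to 80.1 kcal/mol in free energy: by +12.2 kcal/mol. By itself the entropy term is +12.4 kcal/mol: two molecules that moved freely are one unit at the saddle point, and that motion is now vibration. Among 102 steps of this class the correction runs from +12.0 kcal/mol to +15.1 kcal/mol in four cases of five, with +13.9 kcal/mol as its median; the step told here lies inside that range. Adding 13.9 kcal/mol to the electronic barrier of each of these steps gave the one in free energy to within 1.9 kcal/mol in at least four cases in five: the margin to keep. This step's own sum, 81.8 kcal/mol, misses the computed 80.1 kcal/mol by 1.7 kcal/mol: inside the margin.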